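The carbons of the bonds to be made and broken stand labelled in `[H]/N=[CH:8]\[C:6](N)=[CH:9]/N>>N=[C:8]=[C:6](N)[CH2:9]N`: C9-H8 forms and C8-H8 breaks. The bonds that change in this step: a carbon-hydrogen bond forms, a carbon-hydrogen bond breaks, a carbon-carbon single bond becomes a double bond and a carbon-carbon double bond becomes a single bond; the members of its class, steps that start from one molecule, drawn from a public data set and recomputed here, share this pattern. Of a structure only the changing bonds, and which of them have an atom in common, decide on membership; 8 non-hydrogen atoms is the largest member's size. The reactant `[H]/N=[CH:8]\[C:6](N)=[CH:9]/N` is built on a chain of three carbon atoms, C8, C6 and C9, with C6 in the middle. C8 is an imine carbon: it bears H8 and is double-bonded to a nitrogen that carries one hydrogen. C6 bears an amino group and is joined to C8 by a single bond and to C9 by a double bond. C9, at the other end of that double bond, bears one hydrogen and an amino group. H8 has to pass from C8 to C9, two carbons linked through C6 alone. At the saddle point the reacting atoms H8, C8, C6 and C9 form a ring of four atoms. In the product `N=[C:8]=[C:6](N)[CH2:9]N`, a ketenimine, C6-C8 rises to a double bond and C6-C9 drops to a single bond. C8 carries no hydrogen and stands between two double bonds, one to C6 and one to its nitrogen. C9 is now a saturated carbon with two hydrogens, the former H8 among them, and its amino group. Geometries from B3LYP-D3(BJ)/def2-SVP; on them electronic energies in the gas phase, barriers from the minimum at the reactant end of the path. +0.3 kcal/mol: by so much this step's barrier moves from B3LYP/def2-SVP, 74.3 kcal/mol, to B3LYP-D3(BJ)/def2-SVP, 74.6 kcal/mol. Of its class 194 steps are computed alike: for them that move has a median of -0.1 kcal/mol, and eight of ten lie between -0.6 kcal/mol and +0.3 kcal/mol: this step lies at the upper edge of that span. The class's median move is small, -0.1 kcal/mol, so it is the allowance that counts; for a next step computed alike expect the barrier at B3LYP-D3(BJ)/def2-SVP within 0.5 kcal/mol of its barrier at B3LYP/def2-SVP plus the class's median: the sum lay that near in eight of ten or more of the steps counted. Taken as it is, this step's barrier at B3LYP/def2-SVP misses the one at B3LYP-D3(BJ)/def2-SVP by 0.3 kcal/mol; the class's median added gives a sum of 74.2 kcal/mol, 0.4 kcal/mol away: within the allowance; for this one step adding the median widens the miss. The 194 steps counted include this step.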